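What sits on the reacting atoms here? Look at the reaction as drawn: `C[Si](C)(C)/[C:9]([CH3:5])=[CH:3]/[CH:6]=[O:1]>>C[Si](C)(C)[C:9](=[CH2:5])/[CH:3]=[CH:6]\[OH:1]`. C9 bears a trimethylsilyl group and the methyl carbon C5, and it is double-bonded to C3; C3 carries one hydrogen and links to C6, the aldehyde carbon, which is double-bonded to O1. As drawn, from left to right, this step is a [1,5] sigmatropic shift of hydrogen from a methyl group, cis to the carbonyl group, to the oxygen of an enone or enal, giving a dienol. Where does H5 go? It starts as one of the three hydrogens on C5 and ends on O1: the bond H5-C5 breaks and the bond H5-O1 forms. And the bonds between the heavier atoms? C5-C9 rises to a double bond and C3-C6 rises to a double bond, while C9-C3 drops to a single bond and C6-O1 drops to a single bond. What do you hold at the end? A dienol, with C5 a methylene end and O1 bearing the former H5. Gas phase, electronic energies, barriers from the reactant at its lowest located minimum; the geometries come from B3LYP-D3(BJ)/def2-SVP. At B3LYP/def2-SVP this step's barrier is 28.0 kcal/mol, at B3LYP-D3(BJ)/def2-SVP 27.8 kcal/mol: a move by -0.2 kcal/mol. Computed alike, 225 steps of its class show a median move of -0.3 kcal/mol; eight of ten of those steps lie between -0.6 kcal/mol and +0.2 kcal/mol: this step lies inside that span. In the median the class hardly moves, by -0.3 kcal/mol: what matters is the allowance; on a next step computed alike the B3LYP/def2-SVP barrier and the class's median together estimate the barrier that B3LYP-D3(BJ)/def2-SVP would give, allowance 0.5 kcal/mol: eight of ten or more of the steps counted came within the allowance. By themselves this step's two barriers differ by 0.2 kcal/mol; counting the median in, the sum is 27.7 kcal/mol, the distance 0.1 kcal/mol: within the allowance. This step belongs to the 225 steps counted.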